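`[CH2:7]=[S+:5][O-:2].C[C:1]#[CH:4]>>C[C:1]1=[CH:4][O:2][S:5][CH2:7]1`

`[CH2:7]=[S+:5][O-:2].CO[C:1]#[CH:4]>>CO[C:1]1=[CH:4][O:2][S:5][CH2:7]1`

The two reactions shown share their class: either one, taken from left to right as drawn, is a 1,3-dipolar cycloaddition of a sulfine (a thiocarbonyl oxide) to an alkyne.

Note to self: both left-hand sides hold the same sulfine, `[CH2:7]=[S+:5][O-:2]`, with C7 double-bonded to S5, S5 bonded to O2, a formal plus on S5 and a formal minus on O2. Beside it stands a terminal alkyne, C1 triple-bonded to C4, with hydrogen on C4: `[CH:4]#[C:1]C` in the methyl member, `[CH:4]#[C:1]OC` in the methoxy member. Each right-hand side is one uncharged molecule, a five-membered ring of C1, C4, O2, S5 and C7: `C[C:1]1=[CH:4][O:2][S:5][CH2:7]1` and `CO[C:1]1=[CH:4][O:2][S:5][CH2:7]1`. New on the right in both: C7-C1 and O2-C4. No bond is gone outright, but C7-S5 is double on the left and single on the right, and C1-C4 is triple on the left and double on the right. The changed group: methyl on C1 in the methyl member; methoxy on C1, attached through its oxygen, in the methoxy member. On both sides it sits directly on C1, an atom whose bonds change.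

Neither the level nor the medium changes: each number is a reaction energy at B3LYP-D3(BJ)/def2-SVP in the gas phase; one definition serves both members: right-hand side less left-hand side, taken between the separate, relaxed molecules of the two sides; lower means more negative or less positive, and a lower member is named only where the two differ by more than 1.0 kcal/mol; structures are not part of the comparison: reactants and products are those of B3LYP-D3(BJ)/def2-SVP, and so are the harmonic frequencies; the conditions behind a free energy are an ideal gas at 1 atm for each molecule, and 298.15 K; both reactions join two molecules into one; the entropy lost with the free motion of two molecules enters only the free energy, with a plus sign.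

In electronic energy the methyl member shows a reaction energy of -63.5 kcal/mol, the methoxy member one of -69.0 kcal/mol: the methoxy member is lower in reaction energy by 5.5 kcal/mol.

Taken in free energy, the reaction energy is -47.1 kcal/mol in the methyl member's case and -51.7 kcal/mol in the methoxy member's, so that the methoxy member lies 4.6 kcal/mol lower.

Subtracting the methyl member's reaction energy from the methoxy member's gives the energy of a formal exchange: the methoxy member's reaction forwards, the methyl member's backwards.

The methyl member's reaction energy shifts by +16.4 kcal/mol between electronic energy and free energy; the methoxy member's shifts by +17.3 kcal/mol: the difference goes from -5.5 kcal/mol to -4.6 kcal/mol, a change of 0.9 kcal/mol.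

For 566 pairs from 461 reactions of the class, one reaction energy shifts by 17.2 kcal/mol and a pair's difference by 0.6 kcal/mol (median sizes); in eight pairs out of ten the difference changes by 1.0 kcal/mol at most; ranking is possible in electronic energy for 435 pairs: in free energy the ranking comes out the same in 403, opposite in none, too close to call in 32; this pair is part of that count.

In the case of one more pair from this class, carry the difference in electronic energy over unchanged; eight times out of ten the difference in free energy lies within 1.0 kcal/mol of that; the lower member stays the lower in 403 of 435 pairs that can be ranked; for a single reaction energy the median shift is 17.2 kcal/mol, two times the difference's 0.6 kcal/mol or more; whether the harmonic treatment is right in itself, these counts do not say.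

The rule, applied to this pair, misses by 0.9 kcal/mol, within the 1.0 kcal/mol allowed; the methoxy member stays the lower member, in electronic energy and in free energy.

How often such an estimate holds was counted on some computed cases of the class; for further cases it may hold less often.

A basis as small as def2-SVP describes oxidised sulfur poorly. With the geometries unchanged, a better level, ωB97M-V/def2-TZVP, gives electronic reaction energies of -50.1 kcal/mol for the methyl member and -56.6 kcal/mol for the methoxy member.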